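`CCC[C:1]1=[C:5](C(F)(F)F)[CH2:7][N:6]=[N:3][CH2:9]1>>CCC[C:1]([C:5](C(F)(F)F)=[CH2:7])=[CH2:9].[N:6]#[N:3]`

`CC(C)[C:1]1=[C:5](C(F)(F)F)[CH2:7][N:6]=[N:3][CH2:9]1>>CC(C)[C:1]([C:5](C(F)(F)F)=[CH2:7])=[CH2:9].[N:6]#[N:3]`

The pair shown is made of two reactions of a single class: from left to right as drawn, a retro-Diels-Alder loss of dinitrogen from a 3,6-dihydropyridazine to a diene each time.

The propyl member and the isopropyl member both start from a single six-membered ring that holds two adjacent nitrogen atoms and a trifluoromethyl group, and both end in two separate molecules, an open-chain diene and dinitrogen. The right-hand side has neither C7-N6 nor C9-N3: these two bonds break, and the ring is gone. C5-C1, a double bond on the left-hand side, drops to a single bond. C7-C5 rises to a double bond, and so does C1-C9. N3-N6, a double bond in the ring, becomes the triple bond of dinitrogen. The four carbon atoms C7, C5, C1 and C9 make up the diene, with C7 and C9 as its methylene ends.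

The one group that is changed stands on C1. In the propyl member it is a straight propyl chain, attached through its terminal methylene carbon; in the isopropyl member it is an isopropyl group, attached through a carbon that bears two methyl groups. On each side the group sits directly on C1, an atom whose bonds to C5 and C9 change. C9, which loses its bond to N3, lies next to C1, and C7, N6 and N3 lie further off.

Which member has the lower, that is the more negative, reaction energy is said only for differences above 1.0 kcal/mol; for both members the reaction energy is taken between the separate, relaxed molecules of the two sides, right-hand side less left-hand side; only the medium changes; the reaction energies stay electronic and at B3LYP-D3(BJ)/def2-SVP; the four numbers rest on the structures optimised in the gas phase.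

The propyl member has a reaction energy of -28.7 kcal/mol in the gas phase, the isopropyl member one of -27.9 kcal/mol; with a difference of 0.8 kcal/mol no lower member is named.

The reaction energies in a conductor-like polarizable continuum model of acetonitrile are -25.0 kcal/mol (the propyl member) and -23.9 kcal/mol (the isopropyl member), so that the propyl member lies 1.1 kcal/mol lower.

Run the isopropyl member's reaction forwards and the propyl member's backwards, on paper: the energy of that exchange is the isopropyl member's reaction energy less the propyl member's.

Putting the conductor-like model of acetonitrile in place of the gas phase shifts the propyl member's reaction energy by +3.7 kcal/mol and the isopropyl member's by +4.0 kcal/mol: the difference goes from +0.8 kcal/mol to +1.1 kcal/mol, a change of 0.3 kcal/mol.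

For 315 pairs from 253 reactions of the class, by size, reaction energies shift by 3.2 kcal/mol in the median and differences change by 0.4 kcal/mol; eight in ten differences change by no more than 0.8 kcal/mol; of 240 pairs with a lower member in the gas phase, that member is still the lower in the conductor-like model of acetonitrile in 221, the other one in 1, and the call is too close in 18; this pair was itself counted.

In the case of one more pair from this class, estimate the difference in the conductor-like model of acetonitrile by the one in the gas phase; eight times out of ten the two lie within 0.8 kcal/mol; in 221 of the 240 ranked pairs the lower member stays the same; one reaction energy alone shifts by 3.2 kcal/mol in the median, at least double the 0.4 kcal/mol of a difference; whether the continuum model is right in itself, these counts do not say.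

For this pair the rule is off by 0.3 kcal/mol, a miss within the 0.8 kcal/mol that covers eight pairs in ten; no ranking can be given in the gas phase; in the conductor-like model of acetonitrile the propyl member is the lower.

How often such an estimate holds was counted on some computed cases of the class; for further cases it may hold less often.

On the same geometries the more reliable ωB97M-V/def2-TZVP gives gas-phase reaction energies of -34.3 kcal/mol for the propyl member and -34.4 kcal/mol for the isopropyl member.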